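The forecaster could see two drawn structures, the list of bonds that change, and the method to be used. It could see no energy, no distance and no bond order.

The starting material is the open chain `C/[CH:3]=[C:1](O)\[C:2](N)=[CH:6]\N`, the product the four-membered ring `C[CH:3]1[CH:6](N)[C:2](N)=[C:1]1O`. The chain runs C6, C2, C1, C3. C3 carries a methyl group and C6 an amino group; C1 carries the hydroxyl group and C2 a second amino group. C6-C3 forms, so the ring closes from the two chain ends. C1-C3 drops to a single bond, C2-C6 drops to a single bond, and C1-C2 rises to a double bond. No bond is broken outright.

The forecaster reasoned that closing an open diene to a cyclobutene should cost energy, since a conjugated system would be traded for one new single bond in a small ring. It expected the reverse opening to be the easier direction, so the climb from the diene side should be a tall one. The forecaster thought that the amino group on C6 would stiffen that carbon against the turning it has to do, but would also make the break in conjugation easier to bear. The forecaster argued that these groups would offset only part of the penalty. On geometry, the forecaster held that the end groups would stretch the gap between the two joining carbons beyond that of the unsubstituted parent. It expected a step that costs energy to have a transition state looking like the ring in its twist and pyramidal ends.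

Now the calculated geometry. The four reacting atoms make up the ring of the transition state, and the path has a single stage. The calculation gives C6-C3 at 2.22 Å at the transition state, against C6-C3 at 1.60 Å at the product end of the path. A word on definitions: the charges are IAO charges and the bond orders are of Wiberg's kind, in the IAO basis, at B3LYP-D3(BJ)/def2-SVP. The calculation finds a C6-C3 bond order of 0.47 at the transition state, and C6-C3 has covered 48% of the way to its product bond order. Along the old chain it gives a C1-C3 bond order of 1.26, a C1-C2 bond order of 1.46 and a C2-C6 bond order of 1.21. The chain ends keep their charge pattern: the calculation has C3 with a charge of -0.23 e at the reactant end of the path and C6 with a charge of -0.06 e, then C3 with a charge of -0.21 e at the transition state and C6 with a charge of -0.03 e.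

For the energies, barriers are counted from the minimum at the reactant end of the path; unless something else is named they are given in electronic energy, in the gas phase, at ωB97M-V/def2-TZVP//B3LYP-D3(BJ)/def2-SVP. The calculation gives a 36.1 kcal/mol barrier in electronic energy above the minimum at the reactant end of the path at ωB97M-V/def2-TZVP//B3LYP-D3(BJ)/def2-SVP in the gas phase. For the ring against the chain it gives a reaction energy of 7.9 kcal/mol in electronic energy between the minima at the two ends of the path at ωB97M-V/def2-TZVP//B3LYP-D3(BJ)/def2-SVP in the gas phase.

The guesses, one by one. On the height of the climb, the blind forecast of 38.0 kcal/mol for the barrier in electronic energy above the minimum at the reactant end of the path at ωB97M-V/def2-TZVP//B3LYP-D3(BJ)/def2-SVP in the gas phase came out 1.9 kcal/mol too high, which counts as a hit. On the gap between the joining carbons, the blind forecast of 2.17 Å for C6-C3 at the transition state came out 0.05 Å too short, which counts as a hit. On where the transition state lies along the path, the blind forecast that the transition state would be late does not hold: the transition state is central.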